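One bond has to be made and one has to be broken in `C[C:7](=[CH:4][CH-:10][N+:5](c1cc(F)cc(F)c1)=[CH2:3])[CH3:8]>>C[C:7](/[CH:4]=[CH:10]\[N:5](c1cc(F)cc(F)c1)[CH3:3])=[CH2:8]`: H8-C3 forms and H8-C8 breaks. The step drawn here, read from left to right, is a [1,6] shift of hydrogen from a methyl group, cis to the dipole on the far carbon of the vinyl group, to the methylene end of a vinyl azomethine ylide, giving an N-methyl-1-aminodiene. The reactant is a neutral molecule with two formal charges, plus on N5 and minus on C10, and a double bond joins N5 to C3, a carbon with two hydrogens as drawn. A second double bond lies between C4 and C7. C8 is a methyl carbon on C7, and H8 is one of its three hydrogens; C7 bears a further methyl group, which has no label. The aryl group on N5 is a phenyl ring with two fluorine atoms, each meta to N5. The chain from C8 through C7, C4, C10 and N5 to C3 counts six atoms, with H8 at one end of it on the reactant side and at the other end on the product side. The product carries no formal charges. In it, C3 is a methyl carbon with three hydrogens, the former H8 among them, and C8 is a methylene carbon with two. C8-C7 rises to a double bond and C4-C10 rises to a double bond, while C7-C4 drops to a single bond and N5-C3 drops to a single bond. The two new double bonds make up the diene of the product, and C7 and N5 stand cis across C4-C10. Everything here is at B3LYP-D3(BJ)/def2-SVP in the gas phase, the geometries and harmonic frequencies too; a reaction energy here is the product side's energy less the reactant side's, taken between the reactant and the product, each at its lowest located minimum; throughout this class one molecule becomes another. For this step the calculation gives a reaction energy of -27.0 kcal/mol in electronic energy and of -25.1 kcal/mol with zero-point energy: its correction is +1.9 kcal/mol. The correction is a change in zero-point energy, the energy that every vibration keeps even at absolute zero: as many molecules leave as entered, and what changes is how stiff the vibrations are. Over all 17,607 computed steps in which one molecule becomes another, whatever their class, none larger than 26 non-hydrogen atoms, the corrections have 0.0 kcal/mol as their median, and four in five of them lie from -0.9 kcal/mol to +1.9 kcal/mol; where no class is known, the rule by the count of molecules adds nothing to the electronic reaction energy; keep a margin of 1.9 kcal/mol. Within the class, over 127 counted steps, the correction has its median at +1.0 kcal/mol; +0.6 kcal/mol to +1.6 kcal/mol holds four of five; the step told here stands over that range. With the class known, add 1.0 kcal/mol to a further step's electronic reaction energy to get the one with zero-point energy, with a margin of 0.6 kcal/mol, that range's farthest reach from its median, which covers at least four in five of the counted steps; both margins are on the correction between the two kinds of energy, neither on the level's own error; this class's margin exceeds half of its median correction (0.6 kcal/mol against 1.0 kcal/mol): four in five counted steps are corrected the same way, by anything from +0.6 kcal/mol to +1.6 kcal/mol, so the class's rule gives the sign rather than the amount. On this step the rule by the count of molecules adds nothing: -27.0 kcal/mol against -25.1 kcal/mol computed, 1.9 kcal/mol apart, inside the count's margin of 1.9 kcal/mol. The class's rule yields -27.0 kcal/mol plus 1.0 kcal/mol, that is -26.0 kcal/mol, and leaves 0.9 kcal/mol to the computed -25.1 kcal/mol: outside the class's margin of 0.6 kcal/mol; here the class's rule comes nearer.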